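Bonds to make and break, read off the drawing: `C/[N:6]=[CH:3]/[CH-:8][N+:2]#[C:4]c1ccccc1F>>C[n:6]1[cH:3][cH:8][n:2][c:4]1-c1ccccc1F`. As drawn, from left to right, this step is a ring closure of a C-imidoyl nitrile ylide to an imidazole. The bond to make is C4-N6, and no bond has to break outright. Start at N6, which carries a methyl group and a double bond to C3. C3 bears one hydrogen and a single bond to C8. C8 bears one hydrogen and the formal negative charge, and its other neighbour is N2. N2 has the formal positive charge and a triple bond to C4. C4 is the other end of this open chain and carries a phenyl ring with fluorine ortho to the point of attachment. The two chain ends are N6 and C4, and the new bond C4-N6 joins them. The drawing also redistributes the multiple bonds along the chain: C3-N6 drops to a single bond, C8-C3 rises to a double bond, and C4-N2 goes from triple to double. The product has a new imidazole ring and no formal charges; N6 now bears the methyl group and ring bonds to C3 and C4, and C4 bears the fluorophenyl ring and ring bonds to N2 and N6. In this class one molecule passes through the saddle point; its barriers here are measured from the reactant at its lowest located minimum, at B3LYP-D3(BJ)/def2-SVP, on that level's own geometries and harmonic frequencies, the gas ideal at 1 atm, 298.15 K. To reach a free energy of activation the electronic barrier is corrected for zero-point energy, for thermal enthalpy and, through minus the temperature times its change, for entropy. This step has an electronic barrier of 2.3 kcal/mol; in free energy it stands at 2.6 kcal/mol: a correction of +0.3 kcal/mol. The entropy term alone comes to +1.0 kcal/mol: a single molecule keeps its translation and nearly all its rotation on the way to the saddle point. The median of the corrections over 77 counted steps of this class is +0.6 kcal/mol; between +0.1 kcal/mol and +1.2 kcal/mol lie four of five; the step told here lies inside that range. Expect a further step's barrier in free energy to be its electronic barrier plus 0.6 kcal/mol, with a margin of 0.6 kcal/mol, as in at least four of five counted steps of the class. Tried on this step: 2.3 kcal/mol and 0.6 kcal/mol add up to 2.9 kcal/mol; the calculation gives 2.6 kcal/mol: 0.3 kcal/mol off, inside the margin.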